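I start with the two drawn molecules, `CC(C)[C:6]#[N+:1][O-:2]` and `C/[CH:5]=[CH:8]/Cl`. C6 carries an isopropyl group and is triply bonded to N1. N1 bears the positive formal charge, and O2 the negative one. In the alkene, C5 carries a methyl group and C8 carries chlorine. The two groups stand trans across the double bond.

Now the product, `CC(C)[C:6]1=[N:1][O:2][C@@H:5](C)[C@@H:8]1Cl`. Two bonds form: C6-C8 forms and O2-C5 forms. The chlorine-bearing carbon ends up next to the isopropyl-bearing carbon, and the methyl-bearing carbon ends up on oxygen. C8-C5 drops to a single bond, and C6-N1 drops to a double bond. At the saddle point the reacting atoms form a ring of five atoms.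

How high is the barrier? And which number do I mean when I say that word? I fix a convention: the level is ωB97M-V/def2-TZVP//B3LYP-D3(BJ)/def2-SVP in the gas phase and the energies are given in electronic energy, unless something else is named; a barrier is counted from the separated molecules. For this saddle point I then have a barrier of 14.0 kcal/mol in electronic energy above the separated molecules at ωB97M-V/def2-TZVP//B3LYP-D3(BJ)/def2-SVP in the gas phase.

Next I change the kind of energy, one move at a time. With the vibrational ground level included I get a barrier of 14.7 kcal/mol in electronic energy with zero-point energy above the separated molecules at ωB97M-V/def2-TZVP//B3LYP-D3(BJ)/def2-SVP in the gas phase. The thermal step leads to a barrier of 14.2 kcal/mol in enthalpy above the separated molecules at ωB97M-V/def2-TZVP//B3LYP-D3(BJ)/def2-SVP in the gas phase. Then comes a barrier of 27.3 kcal/mol in free energy (harmonic, 1 atm) above the separated molecules at ωB97M-V/def2-TZVP//B3LYP-D3(BJ)/def2-SVP in the gas phase. As a shift, going from electronic energy to free energy (harmonic, 1 atm) at B3LYP-D3(BJ)/def2-SVP in the gas phase raises the barrier, counted from the separated molecules, by 13.3 kcal/mol.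

What about the soft vibrations? In the treatment after Grimme, the entropy of each vibration lies between that of a harmonic oscillator and that of a free rotor, closer to the rotor the softer the vibration is, while zero-point energy and enthalpy stay harmonic. That treatment yields a barrier of 27.8 kcal/mol in free energy (low modes after Grimme, 1 atm) above the separated molecules at ωB97M-V/def2-TZVP//B3LYP-D3(BJ)/def2-SVP in the gas phase. I switch the standard state and find a barrier of 26.0 kcal/mol in free energy (low modes after Grimme, 1 M) above the separated molecules at ωB97M-V/def2-TZVP//B3LYP-D3(BJ)/def2-SVP in the gas phase. The harmonic counterpart is a barrier of 25.4 kcal/mol in free energy (harmonic, 1 M) above the separated molecules at ωB97M-V/def2-TZVP//B3LYP-D3(BJ)/def2-SVP in the gas phase.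

Now I keep the geometries and change the level. Side by side, with the saddle point and the minima on both sides kept as optimised at B3LYP-D3(BJ)/def2-SVP, the barrier in electronic energy above the separated molecules in the gas phase comes to 9.1 kcal/mol at B3LYP-D3(BJ)/def2-SVP, 8.4 kcal/mol at B3LYP-D3(BJ)/6-31G(d), 12.4 kcal/mol at B3LYP-D3(BJ)/def2-TZVP, 13.5 kcal/mol at M06-2X/6-31G(d) and 14.0 kcal/mol at ωB97M-V/def2-TZVP. Against the geometry's own level, going from B3LYP-D3(BJ)/def2-SVP to B3LYP-D3(BJ)/6-31G(d)//B3LYP-D3(BJ)/def2-SVP, in electronic energy in the gas phase, moves the barrier, counted from the separated molecules, by 0.7 kcal/mol, which counts as about the same. With the other basis, going from B3LYP-D3(BJ)/def2-SVP to B3LYP-D3(BJ)/def2-TZVP//B3LYP-D3(BJ)/def2-SVP, in electronic energy in the gas phase, raises the barrier, counted from the separated molecules, by 3.3 kcal/mol. With the other functional, going from B3LYP-D3(BJ)/def2-SVP to M06-2X/6-31G(d)//B3LYP-D3(BJ)/def2-SVP, in electronic energy in the gas phase, raises the barrier, counted from the separated molecules, by 4.4 kcal/mol.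

The medium comes at the end. For one model of acetonitrile, going from the gas phase to a conductor-like polarizable continuum model of acetonitrile at B3LYP-D3(BJ)/def2-SVP, in electronic energy, raises the barrier, counted from the separated molecules, by 1.9 kcal/mol. For the second, going from the gas phase to the SMD (solvation model based on density) continuum model of acetonitrile at B3LYP-D3(BJ)/def2-SVP, in electronic energy, raises the barrier, counted from the separated molecules, by 1.8 kcal/mol. For toluene, going from the gas phase to the SMD (solvation model based on density) continuum model of toluene at B3LYP-D3(BJ)/def2-SVP, in electronic energy, raises the barrier, counted from the separated molecules, by 1.8 kcal/mol.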